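`C[S@@:1](=O)[O:9][CH2:5][C:4]#[C:6]c1ccncc1`

Question: with C6-S1 to be made and C5-O9 to be broken in `C[S@@:1](=O)[O:9][CH2:5][C:4]#[C:6]c1ccncc1>>C[S@@:1](=O)(=[O:9])[C:6](c1ccncc1)=[C:4]=[CH2:5]`, what are the two molecules, and what margin belongs on a further step of this class?

As drawn, from left to right, this step is a [2,3] rearrangement of a propargyl sulfinate to an allenyl sulfone.

The left-hand molecule, the propargyl sulfinate, has three atoms bonded to S1: the methyl carbon, an oxygen held by a double bond, and O9, held by a single bond. O9 is bonded in turn to C5, a methylene carbon with two hydrogens. C5 is bonded to C4, and C4 is bonded to C6, which carries a pyridine ring through the ring carbon opposite the nitrogen. The right-hand molecule, the allenyl sulfone, has four atoms bonded to S1: the methyl carbon, two oxygens held by double bonds, one of them O9, and C6, the carbon bearing the pyridine ring. C4 stands between C6 and C5, and C5 is a terminal methylene group. O9-S1 rises to a double bond. C4-C5 rises to a double bond. C6-C4 is triple on the left and double on the right. The reacting atoms S1, O9, C5, C4 and C6 make a ring of five atoms at the transition state.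

The geometries come from B3LYP-D3(BJ)/def2-SVP and stay the same at both levels; a reaction energy is the difference between the reactant and the product, each at its lowest located minimum; the comparison is of electronic energies in the gas phase. This step's reaction energy is -7.7 kcal/mol at M06-2X/def2-TZVP and -11.2 kcal/mol at ωB97M-V/def2-TZVP: a shift of -3.5 kcal/mol. Among the 78 steps counted for this class, the same change of level shifts the reaction energy by -3.1 kcal/mol in the median, by -3.6 kcal/mol to -2.5 kcal/mol in eight of ten; this step, one of those counted, lies inside that span. With a further step of this class in hand, take 3.1 kcal/mol off its reaction energy at M06-2X/def2-TZVP to estimate the one at ωB97M-V/def2-TZVP, usually to within 0.6 kcal/mol (how far the span above reaches from its median); the margin tells how well the one level can stand in for the other in this class, not how accurate either is. This step by the rule: -7.7 kcal/mol less 3.1 kcal/mol comes to -10.8 kcal/mol, against -11.2 kcal/mol at ωB97M-V/def2-TZVP, 0.4 kcal/mol away, inside the margin.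

How often such an estimate holds was counted on some computed cases of the class; for further cases it may hold less often.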